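On the left of `N#CC[Se:9]CC#N.C[C:2](=[O:3])[O:5][OH:8]>>N#CC[Se:9](CC#N)=[O:8].C[C:2]([OH:3])=[O:5]`, Se9 sits between two methylene groups, and each methylene carries a cyano group. The partner is a peracid: a methyl group on C2, O3 double-bonded to C2, and a chain running from C2 through O5 to O8, which holds H8. On the right, Se9 still has both of its arms and is double-bonded to O8, while the former H8 sits on O3. Reading across the arrow, Se9-O8 and H8-O3 form, and O8-H8 and O8-O5 break. O5-C2 rises to a double bond and C2-O3 drops to a single bond.

As drawn, from left to right, this step is an oxidation of a selenide to the selenoxide by a peracid.

When a colleague hands me one barrier for a step like this, I ask what kind of number it is. How high is the saddle point that carries O8 over to Se9? Does that height change with the kind of energy? Does it change with the method?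

We need a starting convention for any answer. Unless something else is named, an energy here is an electronic energy at ωB97M-V/def2-TZVP on geometries from B3LYP-D3(BJ)/def2-SVP in the gas phase and a barrier is counted from the separated molecules. On that footing, the calculation gives a barrier of 21.0 kcal/mol in electronic energy above the separated molecules at ωB97M-V/def2-TZVP//B3LYP-D3(BJ)/def2-SVP in the gas phase.

Now for the other kinds of energy, taken one at a time. Next in line comes a barrier of 20.0 kcal/mol in electronic energy with zero-point energy above the separated molecules at ωB97M-V/def2-TZVP//B3LYP-D3(BJ)/def2-SVP in the gas phase. The enthalpy of activation is the difference in enthalpy between the saddle point and the separated molecules. For this saddle point, the enthalpy entry is a barrier of 20.2 kcal/mol in enthalpy above the separated molecules at ωB97M-V/def2-TZVP//B3LYP-D3(BJ)/def2-SVP in the gas phase. Free energy is the number a synthetic chemist often asks for, and here it comes as a barrier of 29.7 kcal/mol in free energy (harmonic, 1 atm) above the separated molecules at ωB97M-V/def2-TZVP//B3LYP-D3(BJ)/def2-SVP in the gas phase. Handling the low modes the Grimme way gives a barrier of 31.7 kcal/mol in free energy (low modes after Grimme, 1 atm) above the separated molecules at ωB97M-V/def2-TZVP//B3LYP-D3(BJ)/def2-SVP in the gas phase. The standard state is the last switch to try. With harmonic modes, the calculation arrives at a barrier of 27.8 kcal/mol in free energy (harmonic, 1 M) above the separated molecules at ωB97M-V/def2-TZVP//B3LYP-D3(BJ)/def2-SVP in the gas phase. With the Grimme treatment, the entry is a barrier of 29.8 kcal/mol in free energy (low modes after Grimme, 1 M) above the separated molecules at ωB97M-V/def2-TZVP//B3LYP-D3(BJ)/def2-SVP in the gas phase.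

Now keep the atoms where they are and swap the method. One set of structures, the saddle point and the minima on both sides as optimised at B3LYP-D3(BJ)/def2-SVP, gives a barrier in electronic energy above the separated molecules in the gas phase of 9.2 kcal/mol at B3LYP-D3(BJ)/def2-SVP, 8.9 kcal/mol at B3LYP-D3(BJ)/def2-TZVP, 24.1 kcal/mol at M06-2X/6-31G(d) and 21.0 kcal/mol at ωB97M-V/def2-TZVP. Take the change of basis set on its own terms. Set against B3LYP-D3(BJ)/def2-SVP, B3LYP-D3(BJ)/def2-TZVP//B3LYP-D3(BJ)/def2-SVP moves the barrier, counted from the separated molecules, by 0.3 kcal/mol: the two values count as about the same; both barriers are in electronic energy in the gas phase. The change of functional and basis set comes next. Set against B3LYP-D3(BJ)/def2-SVP, M06-2X/6-31G(d)//B3LYP-D3(BJ)/def2-SVP raises the barrier, counted from the separated molecules, by 14.9 kcal/mol; both barriers are in electronic energy in the gas phase.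

That leaves the far end of the path, with the selenoxide and the acid as drawn on the right. The step shows a reaction energy that comes to -36.5 kcal/mol in electronic energy between the minima at the two ends of the path at B3LYP-D3(BJ)/def2-SVP in the gas phase. The step also shows a reaction energy that comes to -37.3 kcal/mol in electronic energy between the minima at the two ends of the path at ωB97M-V/def2-TZVP//B3LYP-D3(BJ)/def2-SVP in the gas phase.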